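`C/[CH:1]=[N+:8](/C)[O-:4].O=C1OC[CH:5]=[CH:9]1>>C[C@H:1]1[N:8](C)[O:4][C@H:5]2COC(=O)[C@@H:9]12`

`C=C/[CH:1]=[N+:8](/C)[O-:4].O=C1OC[CH:5]=[CH:9]1>>C=C[C@H:1]1[N:8](C)[O:4][C@H:5]2COC(=O)[C@@H:9]12`

Each of the two reactions drawn here, read from left to right, is a 1,3-dipolar cycloaddition of a nitrone to an alkene.

The methyl member and the vinyl member differ in a single group: the substituent on C1 of the nitrone, a methyl group in the methyl member and a vinyl group in the vinyl member. Each nitrone is a dipole of three atoms, C1, N8 and O4, with a formal positive charge on N8 and a formal negative charge on O4. N8 bears a methyl group in both members, and C1 carries one hydrogen beside the varied group. The alkene partner, the same molecule in both members, is an unsaturated five-membered lactone whose ring double bond joins C9, attached to the carbonyl carbon, to C5, attached to the ring methylene. In both reactions two bonds form, C1-C9 and O4-C5, and no bond breaks as drawn; C1-N8 drops to a single bond, and C9-C5 drops to a single bond. The varied group stands directly on C1, an atom that gains a bond. The double bond of the vinyl group is drawn unchanged in the product. Each product is a neutral bicycle, an isoxazolidine ring of five atoms fused to the lactone ring.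

The zero of both barriers is the separated molecules; one set of geometries, from B3LYP-D3(BJ)/def2-SVP, serves both levels; all barriers here are electronic energies in the gas phase; no lower barrier is named where the two lie within 1.0 kcal/mol.

The methyl member's barrier stands at 12.9 kcal/mol and the vinyl member's at 15.7 kcal/mol at B3LYP/def2-SVP; the methyl member's is the lower by 2.8 kcal/mol.

The methyl member comes to a barrier of 3.8 kcal/mol at B3LYP-D3(BJ)/def2-SVP, the vinyl member to one of 5.9 kcal/mol, a gap of 2.1 kcal/mol with the methyl member as the lower.

Going from B3LYP/def2-SVP to B3LYP-D3(BJ)/def2-SVP, the barrier of the methyl member moves by -9.1 kcal/mol, that of the vinyl member by -9.8 kcal/mol: the gap (the vinyl member's barrier less the methyl member's) goes from +2.8 kcal/mol to +2.1 kcal/mol and so moves by 0.7 kcal/mol.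

Across 348 counted pairs of 443 reactions in this class, 8.8 kcal/mol is the median size of a barrier's move and 0.5 kcal/mol that of a gap's; eight of ten gaps move by 0.9 kcal/mol or less; 245 of the pairs have a gap that is called at B3LYP/def2-SVP: at B3LYP-D3(BJ)/def2-SVP the order is kept in 228 of these, turned round in none and too close to call in 17; this pair is among those counted.

Turning to a further pair of the class, carry the gap over from B3LYP/def2-SVP to B3LYP-D3(BJ)/def2-SVP unchanged and allow 0.9 kcal/mol, which covers eight cases of ten; a single barrier is another matter: its median move, 8.8 kcal/mol, is at least twice the gap's, 0.5 kcal/mol; none of these numbers says how accurate either level is.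

For this pair the gap's move is 0.7 kcal/mol: within the 0.9 kcal/mol that covers eight cases of ten; the methyl member has the lower barrier at B3LYP/def2-SVP and at B3LYP-D3(BJ)/def2-SVP alike: the order holds.

How often such an estimate holds was counted on some computed cases of the class; for further cases it may hold less often.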